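`c1cncc([C:9]2=[CH:5][CH2:7]O[CH2:4]2)c1`

The bond to be made is H4-H7, and the bonds to be broken are H4-C4 and C7-H7, in the step `c1cncc([C:9]2=[CH:5][CH2:7]O[CH2:4]2)c1>>c1cncc(-[c:9]2[cH:5][cH:7]o[cH:4]2)c1.[H][H]`. The reactant is `C1=C(c2cccnc2)COC1`, and the products are `c1cncc(-c2ccoc2)c1` and `[H][H]`.

As drawn, from left to right, this step is a loss of dihydrogen from a five-membered ring (a 1,4-elimination across the ring).

What is the reactant? It is a dihydrofuran that carries a pyridine ring. The dihydrofuran is a five-membered ring of four carbons and one oxygen, with one carbon-carbon double bond in it. The pyridine ring is joined to that double bond by a single carbon-carbon bond, through its carbon beta to the ring nitrogen.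

Where do the two departing hydrogens sit? H4 sits on C4, and H7 sits on C7. C4 and C7 are the two ring carbons bonded to the ring oxygen, and each is a methylene carbon in the reactant. Each carries a second hydrogen, and that hydrogen stays on its carbon in the product. The ring oxygen stands between the two carbons that give up hydrogen.

What stands next to these two carbons? C4 is bonded to C9, and C7 is bonded to C5. C9 and C5 are the two carbons of the double bond. C9 carries the pyridine ring, and C5 carries one hydrogen. The pyridine ring therefore sits on a direct neighbour of C4, and the neighbour of C7 bears hydrogen alone. Beyond their ring bonds, C4 and C7 carry hydrogen and nothing else.

What becomes of the ring? It stays closed, with its five atoms bonded in the same sequence, and it ends as a furan ring. Written with alternating bonds, the product ring shows the new arrangement. C4-C9 rises to a double bond. C5-C7 rises to a double bond. C9-C5 drops to a single bond. The two carbon-oxygen bonds of the ring are drawn single on both sides, and the pyridine ring comes through as drawn.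

How many bonds does the step touch? One bond forms, two break, and three ring bonds change their order, all in the same step.

How far a bond has come means the share that it has made of its change in Wiberg bond order between the path's two ends; energies are electronic, at B3LYP-D3(BJ)/def2-SVP, in the gas phase, counted from the minimum at the reactant end of the path. 51.4 kcal/mol up to the saddle point, +12.5 kcal/mol from end to end of the path. The saddle point in numbers: H4-H7 1.06 Å (bond order 0.42), H4-C4 1.50 Å (bond order 0.47) and C7-H7 1.52 Å (bond order 0.45).

At the saddle point the three forming and breaking bonds have come 48% of their way on the mean; its class, 128 steps computed alike, has a median of 47%, with eight of ten from 45% to 55%: this step lies inside that span. Cut in two at their median reaction energy, +10.1 kcal/mol, these steps part so: the less uphill half has its saddle points at a median of 45%, the other half at 48%: in this class the bonds have come less far at the saddle points of the less uphill steps; this step is of the more uphill half. Three classes computed alike, in the order of their median reaction energies, each with that median and with the median of how far the bonds have come at its saddle points: 118 steps of the kind a 1,3-dipolar cycloaddition of a nitrile oxide to an alkyne: -76.2 kcal/mol, 18%; 66 steps of the kind a transfer of two hydrogens from formic acid to a carbonyl group, drawn as one step: -17.7 kcal/mol, 42%; this step's own class, 128 steps: +10.1 kcal/mol, 47%. Eight of ten or more of the steps of this step's class keep within 8 points of its median; allow for as much on a next step of the class; less far the less uphill that next step is.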